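Question: in `C/[C:7](O)=[C:5](\N)[CH2:2][CH:8]=O>>C[C@@:7](O)([CH:8]=O)[C:5](N)=[CH2:2]`, which carbon of the enamine double bond is most positive at the transition state of the three places on the path?

Answer: The reactant `C/[C:7](O)=[C:5](\N)[CH2:2][CH:8]=O` is drawn with an enol carbon bearing methyl and hydroxyl, doubly bonded to an amino-bearing carbon that holds a methylene and, beyond it, an aldehyde group. In the product `C[C@@:7](O)([CH:8]=O)[C:5](N)=[CH2:2]` the aldehyde group sits on the carbinol carbon. C7-C8 forms and C2-C8 breaks; the reacting atoms make a ring of four atoms at the transition state.

Atom by atom, the IAO charge, at B3LYP-D3(BJ)/def2-SVP, in e at the reactant end of the path, then at the transition state, then at the product end: C8 0.27, 0.18, 0.25; C2 -0.30, -0.36, -0.38; C5 0.01, 0.22, 0.10; C7 0.17, 0.16, 0.19.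

C5 is the carbon that bears the amino group, placed between the methylene carbon C2 and the hydroxyl-bearing carbon C7. In the calculation, C5 is more positive at the transition state than at either end of the path: by 0.21 e than at the reactant end, by 0.12 e than at the product end.

Bond by bond, the Wiberg order (IAO basis, at B3LYP-D3(BJ)/def2-SVP) at the reactant end of the path, the transition state, the product end: C7-C8 0.02, 0.65, 0.93; C2-C8 1.00, 0.66, 0.02; C2-C5 0.97, 1.16, 1.82; C7-C5 1.66, 1.05, 0.94.

C8 is the aldehyde carbon, the atom that leaves the methylene carbon and arrives at the hydroxyl-bearing carbon. For its two bonds, at the transition state C7-C8, which forms, has gone through 69% of its change in bond order, the most among the bonds that form or break, and C2-C8, which breaks, through 35%, the least.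

A synchronicity of 1 would mean that the bonds that form or break (C7-C8 and C2-C8) have all gone through the same share of their change in bond order at the transition state; it is 0.67, and the bonds that only change their order are not counted in it.

The Wiberg orders of an atom's own changing bonds, summed at the reactant end of the path, then at the transition state, then at the product end: C5 (C2-C5 and C7-C5): 2.63, 2.21, 2.76, with its lowest value at the transition state.

Lowest at the transition state, by 0.10 or more against both ends, in 84, neither lowest nor highest by that much in 15, highest in 1: that is how the sum of the orders of an atom's changing bonds stands in every 100 labelled carbon and hydrogen atoms, in the steps computed for this set as this one was, that have two or more such bonds and are more positive at the transition state than at either end of the path; C5 is among the 84 with the lowest sum at the transition state.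

For the passage of the aldehyde group across the amino-bearing carbon the calculation gives a 41.1 kcal/mol barrier in electronic energy above the minimum at the reactant end of the path at ωB97M-V/def2-TZVP//B3LYP-D3(BJ)/def2-SVP in the gas phase.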